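`COC(=O)C[N+:5](=[CH2:1])[O-:4].C[C:8]([N+](=O)[O-])=[CH2:9]`

Two bonds have to be made here, C1-C9 and O4-C8, and you can find their atoms in the reaction as drawn: `COC(=O)C[N+:5](=[CH2:1])[O-:4].C[C:8]([N+](=O)[O-])=[CH2:9]>>COC(=O)C[N:5]1[CH2:1][CH2:9][C@@:8](C)([N+](=O)[O-])[O:4]1`. As drawn, from left to right, this step is a 1,3-dipolar cycloaddition of a nitrone to an alkene. Which molecule is which? On the left you have the nitrone `[CH2:1]=[N+:5]([O-:4])CC(=O)OC`: N5 carries a positive formal charge, a double bond to the methylene carbon C1, a single bond to O4, which holds the negative formal charge, and a methylene group that links it to the ester group. Beside it stands the alkene `[CH2:9]=[C:8](C)[N+](=O)[O-]`: C9 is its methylene end, and C8 bears a methyl group and a nitro group. What do you find on the right? One molecule, `COC(=O)C[N:5]1[CH2:1][CH2:9][C@@:8](C)([N+](=O)[O-])[O:4]1`, with a five-membered ring that runs N5, C1, C9, C8, O4 and back to N5. And which bonds are gone? As double bonds, two of them: C1-N5 drops to a single bond, and C9-C8 drops to a single bond. Look at C8 on the product side: its four partners are the methyl group, the nitro group, O4 and C9, and the drawing gives this centre a defined configuration. The formal charges on N5 and O4 are gone on the product side. The geometries come from B3LYP-D3(BJ)/def2-SVP and stay the same at both levels; electronic energies in the gas phase are used throughout; a reaction energy is the difference between the separate, relaxed molecules of the two sides. This step's reaction energy reads -39.7 kcal/mol at B3LYP-D3(BJ)/def2-SVP and -31.7 kcal/mol at B3LYP-D3(BJ)/def2-TZVP; that is a shift of +8.0 kcal/mol. In this class, with 482 steps counted, the shift has its median at +7.3 kcal/mol; +6.2 kcal/mol to +8.4 kcal/mol holds eight of ten; among those counted, this step lies inside that span. With a further step of this class in hand, its reaction energy at B3LYP-D3(BJ)/def2-SVP plus 7.3 kcal/mol stands for the one at B3LYP-D3(BJ)/def2-TZVP, with a margin of 1.1 kcal/mol, as far as that span reaches from the median; the margin is on the shift between the two levels alone, not on how accurate either level is. Applied to this step, the rule turns -39.7 kcal/mol into -32.4 kcal/mol (plus 7.3 kcal/mol); at B3LYP-D3(BJ)/def2-TZVP the calculation gives -31.7 kcal/mol; the two values lie 0.7 kcal/mol apart, inside the margin. With the geometries unchanged, a better level, ωB97M-V/def2-TZVP, gives this step a reaction energy of -43.0 kcal/mol.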